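Problem. The reaction `C=[C:9]([NH:2][NH:7][CH3:5])[CH2:1]O>>O[CH3:1].[NH:7]=[CH2:5].C=[C:9]=[NH:2]` splits one chain molecule into three closed-shell molecules. How high is the barrier, and how long are C1-H5, C5-H5, N2-N7 and C1-C9 at the transition state? On the convention of the answer: energies are given in electronic energy at B3LYP-D3/TZVP in the gas phase, unless something else is named, and a barrier is counted from the reactant as the data set optimised it on its own. The RGD1 data set reports no path followed from this saddle point at a DFT level; it assigned the saddle point to this reaction with a trained classifier; the energies, at B3LYP-D3/TZVP, are the set's own, and the bond orders and charges are ours, at B3LYP-D3(BJ)/def2-SVP on the set's geometries.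

Solution. What has to be known at the start is which bonds change, and the drawn structures say that. In the reactant `C=[C:9]([NH:2][NH:7][CH3:5])[CH2:1]O`, C9 carries a methylene group by a double bond, the hydroxymethyl carbon C1 and the nitrogen N2. N2 is bonded to N7, and N7 to the methyl carbon C5, which bears H5. In the products the former H5 sits on C1, so C1-H5 forms and C5-H5 breaks. N2-N7 breaks and C1-C9 breaks. C5-N7 rises to a double bond, and N2-C9 rises to a double bond. The atoms H5, C5, N7, N2, C9 and C1 close a ring of six at the saddle point.

What would one expect from the structures alone? The forecaster reasoned that the bond between the two nitrogens is weak and should stretch readily. It reasoned that the lone pair on N2 could feed the new double bond to C9. Against this, the forecaster argued that taking a hydrogen from the methyl carbon should be costly, mistakenly treating that carbon as unactivated although it is α to the nitrogen N7. It pictured the hydrogen near the middle of its transfer, and it expected the nitrogen-nitrogen separation to be far advanced. Weighing the weak bond against the costly hydrogen, the forecaster expected a barrier of the size usual for such fragmentations.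

How high is the climb? For this saddle point the calculation gives a barrier of 103.0 kcal/mol in electronic energy at B3LYP-D3/TZVP in the gas phase (above the reactant as the data set optimised it on its own). On the barrier: the blind forecast of 52.0 kcal/mol for the barrier in electronic energy at B3LYP-D3/TZVP in the gas phase (above the reactant as the data set optimised it on its own) lies 51.0 kcal/mol under the calculated value. What does the other side of the hill look like? The calculation gives a 23.4 kcal/mol reaction energy in electronic energy at B3LYP-D3/TZVP in the gas phase (between the molecules of the two sides, each as the data set optimised it on its own). For the way back it gives a 79.6 kcal/mol reverse barrier in electronic energy at B3LYP-D3/TZVP in the gas phase (above the separate products, each as the data set optimised it on its own).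

Where does the hydrogen sit? The calculation places C5-H5 at 1.18 Å at the transition state and C1-H5 at 1.65 Å. On the bond from the methyl carbon: the forecast of 1.38 Å for C5-H5 is 0.20 Å longer than the calculated value.

How wide are the two breaking bonds of the heavy-atom frame? The calculated geometry has N2-N7 at 1.89 Å and C1-C9 at 2.41 Å. On the nitrogen-nitrogen distance: the forecast of 2.05 Å for N2-N7 is 0.16 Å longer than the calculated value.

Distances alone leave open how much bonding remains, and that question needs a definition: bond orders are Wiberg bond orders in the IAO basis and charges are IAO charges, at B3LYP-D3(BJ)/def2-SVP on the data set's geometries. On the hydrogen transfer: C5-H5 stands at 28% of its change in bond order at the transition state, and C1-H5 stands at 25% of its change in bond order. On the frame: N2-N7 stands at 47% of its change in bond order, and C1-C9 stands at 66% of its change in bond order. How do frame and hydrogen compare? At the transition state, C1-C9 is further along than C5-H5, and at the transition state, N2-N7 is further along than C1-H5. The two bonds that gain order appear as C5-N7 with a bond order of 1.23 at the transition state and N2-C9 with a bond order of 1.60. How even is the change over the ring? The calculation gives a synchronicity of 0.76 at the transition state, and on average the four forming and breaking bonds stand at 41% of their change in bond order at the transition state.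

Answer: a barrier of 103.0 kcal/mol in electronic energy at B3LYP-D3/TZVP in the gas phase (above the reactant as the data set optimised it on its own); C1-H5 at 1.65 Å and C5-H5 at 1.18 Å and N2-N7 at 1.89 Å and C1-C9 at 2.41 Å at the transition state.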